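What sits at the reacting atoms, read off `CC(C)(C)[C:5]#[N+:6][N-:3]C.CO[C:4]#[CH:9]>>CO[c:4]1[n:3](C)[n:6][c:5](C(C)(C)C)[cH:9]1`: a tert-butyl group on C5, a methyl group on N3, a methoxy group on C4 and one hydrogen on C9. The step drawn here, read from left to right, is a 1,3-dipolar cycloaddition of a nitrile imine to an alkyne. The nitrile imine is an open chain of three atoms, C5, N6 and N3. As drawn, C5-N6 is a triple bond and N6-N3 a single bond, with the formal positive charge on N6 and the formal negative charge on N3. The alkyne is terminal: C4 and C9 share the triple bond, and the oxygen of the methoxy group is joined directly to C4. Two bonds form: C5-C9 and N3-C4. Each joins an end of the chain to an end of the alkyne, the carbon end of the chain to the hydrogen-bearing alkyne carbon and the methylated nitrogen to the methoxy-bearing one. The product is a pyrazole, a five-membered ring of N3, N6, C5, C9 and C4, drawn with no formal charges. C5-N6 and C9-C4 are ring bonds there. Every barrier here is an electronic energy at B3LYP-D3(BJ)/def2-SVP; barriers are heights above the separated molecules; the geometries are those optimised in the gas phase, and a solvent model enters by single-point energies on them. This step's barrier is 2.9 kcal/mol in the gas phase and 5.5 kcal/mol in a conductor-like polarizable continuum model of acetonitrile, a shift of +2.6 kcal/mol with the change of medium. Looking at all 341 counted steps of this class, the barrier shifts by a median of +2.1 kcal/mol, in eight of ten steps by +1.3 kcal/mol to +3.1 kcal/mol; this step is one of the counted; it lies within that span. Should a further step of the class come up, the barrier in the gas phase plus 2.1 kcal/mol serves as the estimate of the one in the conductor-like model of acetonitrile, plus or minus 1.0 kcal/mol (so far does the span reach from its median); the margin is on the shift alone, not on how true the continuum model is. With this step's own numbers the rule reads 2.9 kcal/mol plus 2.1 kcal/mol, or 5.0 kcal/mol, while the conductor-like model of acetonitrile gives 5.5 kcal/mol, and that leaves 0.5 kcal/mol, inside the margin; the barrier in the gas phase, left as it is, lies 2.6 kcal/mol from the value computed in the conductor-like model of acetonitrile.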